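Take nothing on trust: start with the drawing. In `C[CH:2](C)[B:7]1OCCO1`, B7 sits in a five-membered ring between two oxygen atoms and carries C2, which bears two methyl groups. In `C[C:3](=[O:8])[OH:6]`, C3 carries a methyl group, a double bond to O8 and a single bond to O6, and O6 carries H6. The step as drawn is `C[CH:2](C)[B:7]1OCCO1.C[C:3](=[O:8])[OH:6]>>C[CH2:2]C.C[C:3]([O:8][B:7]1OCCO1)=[O:6]`. As drawn, from left to right, this step is a protonolysis of a carbon-boron bond by a carboxylic acid through a six-membered ring. B7-O8 and C2-H6 form; B7-C2 and H6-O6 break. O6-C3 rises to a double bond, and C3-O8 drops to a single bond.

The forecaster reasoned that C2 could not stabilize negative charge. It reasoned that the ring oxygen atoms would dampen the pull of B7 on O8. The forecaster judged the acid a weak proton donor. The forecaster concluded that each of these would add to the barrier. The forecaster expected O8 to reach B7 in a first stage. H6 would then move to C2 and B7-C2 would lengthen. It reasoned that the light hydrogen would arrive at C2 before the heavier boron-carbon separation was complete, so C2-H6 should change ahead of B7-C2. The forecaster concluded that the path would run in two stages and that the transition state would be central.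

Now to the calculation. The level is B3LYP-D3(BJ)/def2-SVP in the gas phase and the energies are given in electronic energy, unless something else is named; a barrier is counted from the complex of the two partners; by bond order is meant the Wiberg bond order in the IAO basis, by charge the IAO charge.

Where do B7-O8 and H6-O6 stand on the climb? 25% into the stretch of the path in which the bonds change, the electronic energy at B3LYP-D3(BJ)/def2-SVP in the gas phase stands at 23.1 kcal/mol above the complex of the two partners; B7-O8 is 1.76 Å long (bond order 0.46), C2-H6 is 2.04 Å long (0.02), B7-C2 is 1.64 Å long (0.90), H6-O6 is 0.98 Å long (0.78).

How high is the climb to the transition state? The calculation gives a barrier in electronic energy above the complex of the two partners at ωB97M-V/def2-TZVP//B3LYP-D3(BJ)/def2-SVP in the gas phase that comes to 36.4 kcal/mol. Beside it stands a barrier in electronic energy above the complex of the two partners at B3LYP-D3(BJ)/def2-SVP in the gas phase that comes to 37.2 kcal/mol. The blind forecast of 38.0 kcal/mol for the barrier in electronic energy above the complex of the two partners at B3LYP-D3(BJ)/def2-SVP in the gas phase lies 0.8 kcal/mol over the calculated value and counts as a hit.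

Where on the path does that transition state lie? The transition state comes at 52% of the stretch of the path in which the bonds change. The blind forecast that the transition state would be central holds: judged by how far the bond changes have come at the transition state, 46% on average (under 40% early, over 60% late), the transition state is central; the per cent of the stretch says where it lies on the way, which is another measure.

Does B7-O8 stand level with H6-O6 at that point? At the transition state, B7-O8 is further along than H6-O6.

Does H6 leave O6 in one move and reach C2 in another? Along the path H6-O6 and C2-H6 change together.

And C2-H6 against B7-C2? The blind forecast that C2-H6 would change before B7-C2 along the path stays open: the calculation does not settle it.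

How many stages does the path have? The forecast that the path would run in two stages does not hold: the path has a single stage.

What is left of B7-C2 and H6-O6 past the transition state? 99% into the stretch of the path in which the bonds change, the electronic energy at B3LYP-D3(BJ)/def2-SVP in the gas phase stands at 4.0 kcal/mol above the complex of the two partners; B7-O8 is 1.39 Å long (bond order 0.99), C2-H6 is 1.09 Å long (0.84), B7-C2 is 2.58 Å long (0.06), H6-O6 is 2.16 Å long (0.01). The point at 99% of that stretch is not the path's end: its energy stands 16.7 kcal/mol above the minimum at the product end of the path. The step has a reaction energy in electronic energy between the minima at the two ends of the path at B3LYP-D3(BJ)/def2-SVP in the gas phase that comes to -12.7 kcal/mol.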